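The forecaster could see the structures, the list of bonds that change, and the method and medium of the calculation to come; it could see no energy, no distance and no bond order. The starting molecule is `C=[N:8][N:5](C)[C:1](=O)[O:9]O`. In it the nitrogen N5 carries a methyl group, the imine nitrogen N8 and the carbonyl carbon C1, and C1 carries the peroxy oxygen O9, which bears a hydroxyl group. The products are `C[N:5]=[C:1]=O` and `C=[N:8][O:9]O`. The bond O9-N8 forms, while N5-N8 breaks and C1-O9 breaks. The atoms O9, C1, N5 and N8 lie along one chain in the drawn molecule, so joining its two ends closes a ring of four atoms.

The forecaster reasoned that a ring of this size would cost much energy and would give poor orbital overlap. It expected the nitrogen-nitrogen bond to need considerable stretching, although it thought this bond relatively weak. Against that, the forecaster argued that the carbonyl group at C1 was already prepared to become the cumulated product, and it expected the lone pair on N5 to push toward C1 as O9 departed. The forecaster thought that the neighbouring oxygen lone pairs would make O9 unusually nucleophilic toward N8. From this balance it expected a barrier under that of a four-centre shift between unactivated partners. For the geometry, the forecaster pictured C1-O9 as stretched beyond its resting length but still partly bonded, and it expected O9-N8 to be still long, with partial bonding at both ends. The forecaster judged bond making and bond breaking to be comparably advanced, so it expected a transition state in the middle of the path.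

Geometry comes next. At the start the optimised structure has a C1-O9 distance of 1.36 Å at the reactant end of the path and an N5-N8 distance of 1.37 Å. At the saddle point the reacting atoms form the ring of four atoms, and the new contact appears as an O9-N8 distance of 1.90 Å at the transition state. The forecast of 1.85 Å for O9-N8 is 0.05 Å shorter than the calculated value and counts as a hit. The bond from carbon to the peroxy oxygen is found as a C1-O9 distance of 1.66 Å. On this distance, the forecast of 1.95 Å for C1-O9 is 0.29 Å longer than the calculated value. The third bond of the ring shows an N5-N8 distance of 2.16 Å.

How far has each bond come at that point? A convention is needed here: bond orders are Wiberg bond orders in the IAO basis and charges are IAO charges, at B3LYP-D3(BJ)/def2-SVP. By this count, O9-N8 has covered 44% of the way to its product bond order at the transition state, and C1-O9 has covered 50% of the way to its product bond order. For the nitrogen-nitrogen bond, N5-N8 has covered 72% of the way to its product bond order. The remaining bond of the ring appears as N5-C1 with a bond order of 1.52. Over the whole set, the three forming and breaking bonds have made 55% of their change in bond order on average. As to the place of the saddle point on the path, the blind forecast that the transition state would be central holds: the transition state is central.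

What remains is the height of the climb. For the energies, unless something else is named, an energy here is an electronic energy at ωB97M-V/def2-TZVP on geometries from B3LYP-D3(BJ)/def2-SVP in the gas phase, and a barrier is counted from the minimum at the reactant end of the path. The products lie at a 23.1 kcal/mol reaction energy in electronic energy between the minima at the two ends of the path at ωB97M-V/def2-TZVP//B3LYP-D3(BJ)/def2-SVP in the gas phase. The calculation finds that with the saddle point and the minima on both sides kept as optimised at B3LYP-D3(BJ)/def2-SVP, the barrier in electronic energy above the minimum at the reactant end of the path in the gas phase comes to 89.1 kcal/mol at B3LYP-D3(BJ)/def2-SVP, 99.6 kcal/mol at M06-2X/def2-TZVP and 94.6 kcal/mol at ωB97M-V/def2-TZVP. The blind forecast of 37.0 kcal/mol for the barrier in electronic energy above the minimum at the reactant end of the path at ωB97M-V/def2-TZVP//B3LYP-D3(BJ)/def2-SVP in the gas phase lies 57.6 kcal/mol under the calculated value.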